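How high is the barrier to the one new carbon-carbon bond drawn in this step?

The step reads `c1(F)ccc(cc1)/[C:6](C)=[NH+:8]/c1c2c(cc(cn2)-c2cccnc2)sc1C(=O)OC.C[c:4]1[nH:5]cc[cH:7]1.O(c1ccccc1)P([O-])(Oc1ccccc1)=O>>O=C(OC)c1sc2cc(-c3cccnc3)cnc2c1[NH:8][C@:6]([C@@H:7]1[C:4](C)=[NH+:5]C=C1)(c1ccc(cc1)F)C.c1(OP([O-])(Oc2ccccc2)=O)ccccc1`. The step is an addition of an indole or pyrrole to an iminium ion, with a phosphate beside both.

Which bonds change in the drawing? C6-C7 forms, and no bond breaks as drawn. N8-C6 drops to a single bond. C7-C4 drops to a single bond, and C4-N5 becomes a double bond. The substrate is drawn cationic at N8, the product cationic at N5.

Which groups sit on the reacting atoms? In the substrate, C6 carries a methyl group and a phenyl ring with a fluorine opposite its point of attachment. N8 carries a hydrogen and a carbon of the thiophene ring, next to the carbon with the ester group. In the pyrrole ring, C7 carries a hydrogen and stands next to C4, which bears the methyl group, and N5 bears a hydrogen. The diphenyl phosphate is drawn the same on both sides and bonded to neither of the others.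

How close do C6 and C7 come at the saddle point? The optimised structure shows a C6-C7 distance of 2.02 Å in the transition state, and the product has C6-C7 measuring 1.60 Å at the product end.

The bond orders are Wiberg values, computed with GFN2-xTB. How far has each bond changed at the transition state? At the iminium carbon, the structure has C6-C7 with a bond order of 0.44 at the saddle and N8-C6 with a bond order of 1.23. In the pyrrole ring, it has C7-C4 with a bond order of 1.21 and C4-N5 with a bond order of 1.43.

What is the barrier, then? Now for the energy: gas-phase electronic energy is meant, measured from the reactant-side minimum, unless noted; at the start of the path the molecules lie together as one complex. The neural network potential OrbMol v2 provided both geometries and energies. The calculation gives a 22.0 kcal/mol barrier. The barrier belongs to a single starting conformer.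

Where does the step stop? For the step as a whole, the computed figure is a 12.9 kcal/mol reaction energy, between the path's two minima, the products lying together as an ion pair. The potential mimics ωB97M-V/def2-TZVPD. To match DFT on similar steps, the energy of the saddle point was raised by four tenths of a kcal/mol.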